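`C[N-:9][N+:3]#[C:1]C(F)(F)F.Clc1ccc(C[C:4]#[CH:7])cc1`

Do C1-C4 and N9-C7 have to be made, and does any bond have to be broken, in `C[N-:9][N+:3]#[C:1]C(F)(F)F.Clc1ccc(C[C:4]#[CH:7])cc1>>C[n:9]1[n:3][c:1](C(F)(F)F)[c:4](Cc2ccc(Cl)cc2)[cH:7]1`?

The step drawn here, read from left to right, is a 1,3-dipolar cycloaddition of a nitrile imine to an alkyne.

Both C1-C4 and N9-C7 are new bonds on the product side, and each of them links an atom of one reactant to an atom of the other. No bond between two atoms is lost on the way across the arrow, and no atom leaves its partner.

What does the nitrile imine bring? In `C[N-:9][N+:3]#[C:1]C(F)(F)F` the atoms C1, N3 and N9 form an open chain. C1 carries a trifluoromethyl group and is triple-bonded to N3, which bears the positive formal charge. N9 is singly bonded to N3, bears the negative formal charge and carries a methyl group.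

What does the alkyne bring? In `[CH:7]#[C:4]Cc1ccc(Cl)cc1` the triple bond lies between C4 and C7. C7 is the terminal carbon and carries one hydrogen. C4 carries a methylene group, and that methylene links it to a benzene ring with a chlorine para to the point of attachment.

What stands on the product side? `C[n:9]1[cH:7][c:4](Cc2ccc(Cl)cc2)[c:1](C(F)(F)F)[n:3]1` is a pyrazole, a ring of five atoms running N9, N3, C1, C4, C7 and back to N9, and it bears no formal charge. Written with localised bonds, it has C1-N3 and C4-C7 as double bonds: each drops to a double bond from the triple bond of its reactant.

Which ends meet? The carbon with the trifluoromethyl group is bonded to the carbon with the benzyl group, and the carbon with the hydrogen is bonded to the nitrogen with the methyl group.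

One set of geometries, optimised at B3LYP-D3(BJ)/def2-SVP, serves both levels; electronic energies in the gas phase are used throughout; a reaction energy is the difference between the separate, relaxed molecules of the two sides.

For this step the calculation gives a reaction energy of -109.2 kcal/mol at B3LYP/def2-SVP and of -117.4 kcal/mol at B3LYP-D3(BJ)/def2-SVP: a shift of -8.2 kcal/mol.

Within the class, over 384 counted steps, the shift has a median of -7.7 kcal/mol, eight of ten from -9.7 kcal/mol to -5.3 kcal/mol; this step, one of those counted, lies inside that span.

For a further step in this class, take 7.7 kcal/mol off the value at B3LYP/def2-SVP, and the result estimates that step's reaction energy at B3LYP-D3(BJ)/def2-SVP; 2.4 kcal/mol is the margin (how far that span reaches from its median); it is the shift's spread that the margin measures: how near either level comes to the true value is another matter.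

This step by the rule: -109.2 kcal/mol less 7.7 kcal/mol comes to -116.9 kcal/mol; the calculation at B3LYP-D3(BJ)/def2-SVP has -117.4 kcal/mol, 0.5 kcal/mol away, inside the margin.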